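`Fc1c(F)c(F)c(/[CH:2]=[S+:5]/[O-:9])c(F)c1F.CS[CH:6]=[CH2:3]>>CS[C@H:6]1[O:9][S:5][C@H:2](c2c(F)c(F)c(F)c(F)c2F)[CH2:3]1`

`Fc1cccc(/[CH:2]=[S+:5]/[O-:9])c1.CS[CH:6]=[CH2:3]>>CS[C@H:6]1[O:9][S:5][C@H:2](c2cccc(F)c2)[CH2:3]1`

Read from left to right, both reactions drawn here are of one class: each is a 1,3-dipolar cycloaddition of a sulfine (a thiocarbonyl oxide) to an alkene.

The alkene partner is the same in the pentafluorophenyl member and the 3-fluorophenyl member: a terminal methylene carbon, C3, doubly bonded to C6, which carries a methylthio group and one hydrogen. The dipole has the same three-atom chain in both, C2, S5 and O9. C2 is doubly bonded to S5, S5 carries the formal positive charge, and O9, bonded to S5, carries the formal negative charge. C2 also holds one hydrogen and an aryl ring. In both reactions two bonds form, C2-C3 and O9-C6, so the chain and the alkene join at both ends. C2-S5 drops to a single bond, C3-C6 drops to a single bond, and no bond is drawn as breaking. The one group that differs is the aryl ring on C2, an atom that gains a bond to C3. In the pentafluorophenyl member this ring has fluorine on all five of its free positions. In the 3-fluorophenyl member it has a single fluorine, meta to the ring carbon joined to C2, and hydrogen on the other four positions. Each product is a neutral saturated ring of five atoms, running O9, S5, C2, C3, C6, with one oxygen, one sulfur and three carbons. The aryl ring stays on C2 and the methylthio group on C6.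

The barriers are given in electronic energy, in the gas phase; each structure is the one optimised at B3LYP-D3(BJ)/def2-SVP, whatever the level of its energy; the two barriers have the same kind of zero: the separated molecules; a gap is called only where it is larger than 1.0 kcal/mol. The barriers at M06-2X/def2-TZVP are 12.5 kcal/mol for the pentafluorophenyl member and 11.4 kcal/mol for the 3-fluorophenyl member; the gap is 1.1 kcal/mol, and the lower barrier is the 3-fluorophenyl member's. For the pentafluorophenyl member the barrier at ωB97M-V/def2-TZVP is 12.9 kcal/mol, for the 3-fluorophenyl member it is 11.9 kcal/mol: the two lie 1.0 kcal/mol apart, too close to call. With the change of level the pentafluorophenyl member's barrier moves by +0.4 kcal/mol and the 3-fluorophenyl member's by +0.5 kcal/mol; the 3-fluorophenyl member's barrier less the pentafluorophenyl member's makes a gap of -1.1 kcal/mol before the change and of -1.0 kcal/mol after, a move of 0.1 kcal/mol. With 481 pairs of 378 reactions of this class counted, 0.3 kcal/mol is the median size of a barrier's move and 0.2 kcal/mol that of a gap's; eight of ten gaps move by 0.4 kcal/mol or less; where the gap is called at M06-2X/def2-TZVP, in 337 pairs, the order holds at ωB97M-V/def2-TZVP in 320, turns in none and is too close to call in 17; the count takes in this pair too. For a further pair of this class, the gap at M06-2X/def2-TZVP carries over to ωB97M-V/def2-TZVP as it is, within 0.4 kcal/mol in eight cases of ten; against a gap's 0.2 kcal/mol, a barrier's own median move is 0.3 kcal/mol: more, but not twice as much; how true either level is lies outside these numbers. With 0.1 kcal/mol, the move of this pair's gap lies within the allowance of 0.4 kcal/mol; the 3-fluorophenyl member has the lower barrier at M06-2X/def2-TZVP; at ωB97M-V/def2-TZVP the two are too close to call.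

How often such an estimate holds was counted on some computed cases of the class; for further cases it may hold less often.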